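`CCOC(=O)/[CH:4]=[S+:1]/[O-:3].CS[CH:8]=[CH2:2]`

Look at the two partners as drawn, and start with what sits on the reacting atoms. In the sulfine, C4 carries the ester group and one hydrogen, and it is double-bonded to S1. S1 bears a positive formal charge and holds O3, which bears the negative one. S1 stands between C4 and O3, so you have a middle atom with two ends. In the alkene, C8 carries the methylthio group, and C2 is a methylene end. Here is the whole reaction: `CCOC(=O)/[CH:4]=[S+:1]/[O-:3].CS[CH:8]=[CH2:2]>>CCOC(=O)[C@@H:4]1[S:1][O:3][C@@H:8](SC)[CH2:2]1`. As drawn, from left to right, this step is a 1,3-dipolar cycloaddition of a sulfine (a thiocarbonyl oxide) to an alkene. This sulfine has two forms, and this step starts from the one with the larger group on carbon across from the oxygen; its barrier and reaction energy count from that form alone.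

Now read the drawing the way you would read any balance sheet of bonds. C4-C2 forms and O3-C8 forms. C4-S1 drops to a single bond, and so does C2-C8. The methylene end goes to C4, and the carbon with the methylthio group goes to O3. The product therefore holds a ring of five atoms: C4, S1, O3, C8 and C2. The transition state you will follow is exo, with the methylthio group as the reference group on the alkene, and s-trans at the carbonyl group on C4.

Before we walk the path, two conventions. The setting, unless another is named: electronic energy, B3LYP-D3(BJ)/def2-SVP, the gas phase, with a barrier measured from the complex of the two partners. The bond orders are of Wiberg's kind, in the IAO basis.

Keep your eye on C4-C2 and O3-C8: once 2% of the stretch of the path in which the bonds change lies behind, the electronic energy at B3LYP-D3(BJ)/def2-SVP in the gas phase has come to 5.2 kcal/mol above the complex of the two partners; C4-C2 measures 2.63 Å (bond order 0.07), O3-C8 measures 2.80 Å (0.04).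

How high is the saddle point? The calculation gives a barrier of 12.0 kcal/mol in electronic energy above the complex of the two partners at B3LYP-D3(BJ)/def2-SVP in the gas phase. Right beside it stands a barrier of 19.3 kcal/mol in electronic energy above the complex of the two partners at ωB97M-V/def2-TZVP//B3LYP-D3(BJ)/def2-SVP in the gas phase.

On the way to the new bonds C4-C2 and O3-C8, where does the transition state lie? 37% of the stretch of the path in which the bonds change lies before the transition state, and the two forming bonds have made 35% of their change in bond order at the transition state, on average: by that measure (under 40% early, over 60% late) it is early; where it lies on the way, in per cent of the stretch, is another measure.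

Which of the two new bonds has come further at that point? At the transition state, O3-C8 is less advanced than C4-C2.

And do you see the two bonds change together, or one after the other? Along the path O3-C8 lags behind C4-C2. You can put figures on that: C4-C2 is half changed at 38% of the stretch of the path in which the bonds change, and O3-C8 is half changed at 66% of that stretch. The path has a single stage.

Now look again at C4-C2 and O3-C8: once 97% of the stretch of the path in which the bonds change lies behind, the electronic energy at B3LYP-D3(BJ)/def2-SVP in the gas phase has come to 24.8 kcal/mol below the complex of the two partners; C4-C2 measures 1.54 Å (bond order 0.97), O3-C8 measures 1.59 Å (0.86).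

At 97% of that stretch the path is not yet at its end: the energy there lies 11.3 kcal/mol above the minimum at the product end of the path. The whole step has a reaction energy that comes to -36.1 kcal/mol in electronic energy between the minima at the two ends of the path at B3LYP-D3(BJ)/def2-SVP in the gas phase. A basis as small as def2-SVP describes oxidised sulfur poorly. For steps of this kind the more reliable ωB97M-V/def2-TZVP puts the reaction energy about 4 kcal/mol higher than B3LYP-D3(BJ)/def2-SVP does, which would make it about -32 kcal/mol for this step.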